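The 4-bromophenyl member: `Brc1ccc([C:6]([CH:5]=[C:2]=[O:4])=[O:9])cc1.[CH2:8]=[O:7]>>Brc1ccc([C:6]2=[CH:5][C:2](=[O:4])[O:7][CH2:8][O:9]2)cc1`

The chloro member: `Cl[C:6]([CH:5]=[C:2]=[O:4])=[O:9].[CH2:8]=[O:7]>>Cl[C:6]1=[CH:5][C:2](=[O:4])[O:7][CH2:8][O:9]1`

Read from left to right, both reactions drawn here are of one class: each is a [4+2] cycloaddition of an alpha-oxoketene with a carbonyl compound to a 1,3-dioxin-4-one.

The one change between the two structures is the group on C6: the 4-bromophenyl member carries a benzene ring there, joined through one ring carbon and with bromine on the ring carbon opposite, and the chloro member carries a chlorine atom. The rest of the two ketenes is alike. C6 is a carbonyl carbon, double-bonded to O9 and joined to C5. C5 bears one hydrogen and is double-bonded to C2, and C2 is double-bonded to O4. The partner in both members is formaldehyde, with C8 double-bonded to O7. Two bonds form: O9-C8 and C2-O7. No bond breaks as drawn. C8-O7 drops to a single bond, as do C5-C2 and O9-C6, and C6-C5 rises to a double bond. The changed group stands on C6, which forms no new bond; its neighbour O9 takes the new bond to C8. Each product is a six-membered ring with two ring oxygens, a methylene between them, a carbonyl group and one carbon-carbon double bond. The 4-bromophenyl group or the chlorine stays on C6, now a carbon of that double bond.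

Every barrier below is an electronic energy in the gas phase; no structure is optimised anew for either level: the geometries are those of B3LYP-D3(BJ)/def2-SVP; gaps of 1.0 kcal/mol or less are left uncalled; both members' barriers are counted from the separated molecules.

The barriers at M06-2X/def2-TZVP are 3.9 kcal/mol for the 4-bromophenyl member and 5.9 kcal/mol for the chloro member: the 4-bromophenyl member has the lower barrier, by 2.0 kcal/mol.

For the 4-bromophenyl member the barrier at ωB97M-V/def2-TZVP is 3.0 kcal/mol, for the chloro member it is 5.1 kcal/mol; the gap is 2.1 kcal/mol, and the lower barrier is the 4-bromophenyl member's.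

The barriers move by -0.9 kcal/mol for the 4-bromophenyl member and by -0.8 kcal/mol for the chloro member between M06-2X/def2-TZVP and ωB97M-V/def2-TZVP; the gap, the chloro member's barrier less the 4-bromophenyl member's, goes from +2.0 kcal/mol to +2.1 kcal/mol: a move of 0.1 kcal/mol.

For the 628 pairs counted in this class, which 377 reactions make up, the same change of level moves a barrier by 1.3 kcal/mol in the median and a pair's gap by 0.3 kcal/mol, sizes without sign; eight of ten gaps move by 0.6 kcal/mol or less; of the 302 pairs whose gap is called at M06-2X/def2-TZVP, the order at ωB97M-V/def2-TZVP is the same in 245, the reverse in none and too close to call in 57; this pair is one of those counted.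

When a further pair of the class is taken up, take the gap at M06-2X/def2-TZVP as the estimate of the gap at ωB97M-V/def2-TZVP, usually to within 0.6 kcal/mol; against a gap's 0.3 kcal/mol, a barrier's own median move is 1.3 kcal/mol: twice as much or more; none of these numbers says how accurate either level is.

Worked on this pair: a move of 0.1 kcal/mol, within the allowance of 0.6 kcal/mol; and the order stands: the lower barrier is the 4-bromophenyl member's at M06-2X/def2-TZVP and at ωB97M-V/def2-TZVP.

How often such an estimate holds was counted on some computed cases of the class; for further cases it may hold less often.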